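`Cl/[CH:7]=[CH:3]/[CH:5]=[CH2:9].COC(=O)[C:8](F)=[CH2:1]`

What has to happen to the atoms before any energy is worth asking about? Two bonds have to be made: C9-C8 forms and C7-C1 forms. No bond is cut outright. Within the diene, C9-C5 drops to a single bond and C3-C7 drops to a single bond, while C5-C3 rises to a double bond. In the other partner, C8-C1 drops to a single bond.

The diene is `Cl/[CH:7]=[CH:3]/[CH:5]=[CH2:9]`, with chlorine on C7 and an unsubstituted methylene end at C9. Its partner is `COC(=O)[C:8](F)=[CH2:1]`, where C8 bears both the fluorine and the ester group and C1 is a methylene end. The product is `COC(=O)[C@@:8]1(F)[CH2:9][CH:5]=[CH:3][C@@H:7](Cl)[CH2:1]1`, a cyclohexene. C8 and C7 are stereocentres there. At the saddle point the reacting atoms form a ring of six atoms; the diene is s-cis and the approach is endo.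

Where do the structures come from? The saddle point and the minima on both sides were optimised at B3LYP-D3(BJ)/def2-SVP, and every other level named below is a single point on those structures. A convention is needed before any energy appears: barriers are counted from the separated molecules; unless something else is named they are given in electronic energy, in the gas phase, at B3LYP-D3(BJ)/def2-SVP.

How does the barrier depend on the level at which it is evaluated? Which way does each change of level take it, and by how much? Take the level that shares the basis set of the geometry as the opening case: set against B3LYP-D3(BJ)/def2-SVP, PBE0-D3(BJ)/def2-SVP//B3LYP-D3(BJ)/def2-SVP lowers the barrier, counted from the separated molecules, by 1.5 kcal/mol, both in electronic energy in the gas phase. Then come three levels that share one functional and differ in basis set. For one of them, set against B3LYP-D3(BJ)/def2-SVP, M06-2X/6-31G(d)//B3LYP-D3(BJ)/def2-SVP raises the barrier, counted from the separated molecules, by 2.7 kcal/mol, both in electronic energy in the gas phase. With the next basis set, set against B3LYP-D3(BJ)/def2-SVP, M06-2X/6-311+G(d,p)//B3LYP-D3(BJ)/def2-SVP raises the barrier, counted from the separated molecules, by 3.8 kcal/mol, both in electronic energy in the gas phase. With the third, set against B3LYP-D3(BJ)/def2-SVP, M06-2X/def2-TZVP//B3LYP-D3(BJ)/def2-SVP raises the barrier, counted from the separated molecules, by 6.2 kcal/mol, both in electronic energy in the gas phase. One level remains, and here set against B3LYP-D3(BJ)/def2-SVP, ωB97M-V/def2-TZVP//B3LYP-D3(BJ)/def2-SVP raises the barrier, counted from the separated molecules, by 7.1 kcal/mol, both in electronic energy in the gas phase.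

What, then, are the barriers themselves? The starting value is a barrier of 12.1 kcal/mol in electronic energy above the separated molecules at B3LYP-D3(BJ)/def2-SVP in the gas phase. The single point that opened the series yields a barrier of 10.5 kcal/mol in electronic energy above the separated molecules at PBE0-D3(BJ)/def2-SVP//B3LYP-D3(BJ)/def2-SVP in the gas phase. The three levels of the shared functional come next, beginning with a barrier of 14.8 kcal/mol in electronic energy above the separated molecules at M06-2X/6-31G(d)//B3LYP-D3(BJ)/def2-SVP in the gas phase. The second of them has a barrier of 15.9 kcal/mol in electronic energy above the separated molecules at M06-2X/6-311+G(d,p)//B3LYP-D3(BJ)/def2-SVP in the gas phase. For the third the result is a barrier of 18.3 kcal/mol in electronic energy above the separated molecules at M06-2X/def2-TZVP//B3LYP-D3(BJ)/def2-SVP in the gas phase. The remaining level shows a barrier of 19.2 kcal/mol in electronic energy above the separated molecules at ωB97M-V/def2-TZVP//B3LYP-D3(BJ)/def2-SVP in the gas phase.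

And what does ring closure return in energy? The geometry's own level has a reaction energy in electronic energy between the separate, relaxed molecules of the two sides at B3LYP-D3(BJ)/def2-SVP in the gas phase that comes to -48.7 kcal/mol. Next stands a reaction energy in electronic energy between the separate, relaxed molecules of the two sides at PBE0-D3(BJ)/def2-SVP//B3LYP-D3(BJ)/def2-SVP in the gas phase that comes to -57.2 kcal/mol. The three related levels begin with a reaction energy in electronic energy between the separate, relaxed molecules of the two sides at M06-2X/6-31G(d)//B3LYP-D3(BJ)/def2-SVP in the gas phase that comes to -53.1 kcal/mol. Then there is a reaction energy in electronic energy between the separate, relaxed molecules of the two sides at M06-2X/6-311+G(d,p)//B3LYP-D3(BJ)/def2-SVP in the gas phase that comes to -50.8 kcal/mol. The third of them comes with a reaction energy in electronic energy between the separate, relaxed molecules of the two sides at M06-2X/def2-TZVP//B3LYP-D3(BJ)/def2-SVP in the gas phase that comes to -46.8 kcal/mol. The series closes with a reaction energy in electronic energy between the separate, relaxed molecules of the two sides at ωB97M-V/def2-TZVP//B3LYP-D3(BJ)/def2-SVP in the gas phase that comes to -49.3 kcal/mol.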